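A: Look at the groups beside the turning bond in `Nc1n(nn[c:4]1[C:5](=[O:6])[NH:3][c:2]1cc(ccc1)OC)Cc1ccccc1`. N3 carries one hydrogen, H3, and a benzene ring joined at C2, with a methoxy group on that ring, one ring carbon away from C2. C5 carries the carbonyl oxygen O6 and, through C4, a triazole ring. That ring has an amino group on the carbon next to C4, and a benzyl group on the ring nitrogen next to that carbon.

B: No bond forms or breaks: this is a rotation around the carbon-nitrogen bond of an N-aryl amide.

A: Where do the geometries and energies come from?

B: Structures and energies were produced by OrbMol v2 (a neural network potential).

A: The drawing gives the connections and leaves the sides open. Which groups change sides of the carbonyl, and how far does each torsion travel?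

B: C2 and H3 trade places: C2 is on the side of O6 in the form it leaves, H3 in the form it reaches. The torsion angle O6-C5-N3-H3 passes from about 180° in the form it leaves to 71° in the transition structure and to about 5° in the form it reaches. The torsion O6-C5-N3-C2 passes from about 0° through -61° in the transition structure to about -165°.

A: Where do those two atoms stand at the top of the path?

B: At the saddle point C2 and H3 straddle the carbonyl plane and lean toward O6.

A: What becomes of the turning bond itself, and of the nitrogen at its end?

B: At the transition state C5-N3 comes to 1.43 Å; it is 1.36 Å in the form it leaves and 1.36 Å in the form it reaches. The sum of the three bond angles at N3 reads about 340° at the saddle point, against 360° in the form it leaves and 359° in the form it reaches.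

A: Does the methoxy-bearing ring stay put while all this goes on?

B: The group joined through C2-N3 turns as well.

A: And the other bonds at C5, toward the triazole ring and toward the oxygen?

B: C5-C4 goes from 1.47 Å through 1.44 Å at the saddle to 1.46 Å. C5-O6 moves from 1.23 Å through 1.22 Å in the transition state to 1.23 Å.

A: Now the energies. What does the walk cost?

B: Gas-phase electronic energy is meant, counted from the first minimum. This walk involves a climb of 18.6 kcal/mol to the saddle point and a barrier of 12.2 kcal/mol for the way back. The barrier comes from one starting conformer.

A: How do the two ends of the path compare?

B: The end lies 6.4 kcal/mol above the start.

A: What method stands behind these figures?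

B: OrbMol v2 imitates ωB97M-V with def2-TZVPD.

A: Is this the only route by which the bond can turn?

B: Just one of the two paths over the top was followed.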